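Read the reactant `C/[C:5]([C:2]#N)=[CH:8]/[O:6]N` as drawn. C5 and C8 are the two carbons of a double bond. C5 carries a methyl group and the cyano group, whose carbon is C2. C8 carries one hydrogen and the oxygen O6, and O6 in turn bears an amino group. The products are `C[C:5]#[CH:8]` and `N#[C:2][O:6]N`. Setting the two sides next to each other shows what has to change. C5-C2 breaks, C8-O6 breaks, and O6-C2 forms, so the cyano group stands on oxygen in the product where it stood on carbon in the reactant. C5-C8, drawn double in the reactant, is drawn triple in the alkyne. The four reacting atoms C5, C2, O6 and C8 make up a ring of four at the saddle point. The methyl group and the amino group are attached to reacting atoms but keep their own bonds on both sides.

What would one expect from the drawings alone? The forecaster reasoned that a lone pair on O6 would add to the nitrile carbon C2 and drive the whole event. It reasoned that this addition would push electron density into the cyano group and should weaken C5-C2 strongly. The forecaster thought that C8-O6 would be the last thing to go, since O6 should still hang on C8 in order to be delivered to C2. The forecaster therefore pictured a saddle point with C5-C2 considerably stretched, and it thought that C8-O6 would be only moderately lengthened. On the energy, the forecaster argued that a four-centre array should be costly, and it thought that the in-plane pi system of the cyano group would soften the cost somewhat.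

Now the geometry of the saddle point. The calculation gives 1.55 Å for O6-C2 and 1.60 Å for C5-C2 and 2.05 Å for C8-O6 at the transition state. On the bond from the alkene carbon to the cyano carbon: the forecast of 2.02 Å for C5-C2 was 0.42 Å too long. On the carbon-oxygen bond that is given up: the forecast of 1.78 Å for C8-O6 was 0.27 Å too short.

Distances are one measure; how far has each bond changed between the two sides? A word on definitions: the charges are IAO charges and the bond orders are of Wiberg's kind, in the IAO basis, at B3LYP-D3(BJ)/def2-SVP on the data set's geometries. On the new bond to oxygen: O6-C2 has made 59% of its change in bond order at the transition state. On the two bonds that are given up: C5-C2 has made 31% of its change in bond order, and C8-O6 has made 66% of its change in bond order. The bond orders themselves can be set side by side: the bond order of C5-C2 at the transition state, 0.76, is larger than that of C8-O6, 0.36. On these two bonds: the blind forecast that C5-C2 would be further along than C8-O6 at the transition state does not hold: C8-O6 is further along than C5-C2 at the transition state. Between the new bond and the bond to the cyano carbon, O6-C2 is further along than C5-C2 at the transition state. The bond between the two alkene carbons shows a C5-C8 bond order of 2.10 at the transition state. Where does the oxygen stand in charge while it sits between two carbons? The calculation gives a charge of -0.27 e on O6 and a charge of 0.22 e on C2. Over the whole ring, the three forming and breaking bonds have made 52% of their change in bond order on average, and the transition state is central.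

That leaves the energies, and a convention is needed for them: the level is B3LYP-D3/TZVP in the gas phase and the energies are given in electronic energy, unless something else is named; a barrier is counted from the reactant as the data set optimised it on its own. The saddle point and the energies, at B3LYP-D3/TZVP, come from the RGD1 data set, which assigned the saddle point to this reaction with a trained classifier and reports no path followed from it at a DFT level; ours, on the data set's geometries, are the bond orders and charges, at B3LYP-D3(BJ)/def2-SVP. For the fragmentation the calculation gives a barrier in electronic energy at B3LYP-D3/TZVP in the gas phase (above the reactant as the data set optimised it on its own) that comes to 91.0 kcal/mol. On that height: the blind forecast of 57.0 kcal/mol for the barrier in electronic energy at B3LYP-D3/TZVP in the gas phase (above the reactant as the data set optimised it on its own) was 34.0 kcal/mol too low. How do the two sides compare? The calculation gives a reaction energy of 49.8 kcal/mol in electronic energy at B3LYP-D3/TZVP in the gas phase (between the molecules of the two sides, each as the data set optimised it on its own). For the way back, from alkyne and cyanate to the alkene, it gives a reverse barrier of 41.2 kcal/mol in electronic energy at B3LYP-D3/TZVP in the gas phase (above the separate products, each as the data set optimised it on its own).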